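Which groups sit on the reacting atoms of `CC(=O)[CH:1]=[N+:5]=[N-:6].C/[N:8]=[CH:3]/CC(F)F>>CC(=O)[C@H:1]1[N:5]=[N:6][N:8](C)[C@H:3]1CC(F)F`?

As drawn, from left to right, this step is a 1,3-dipolar cycloaddition of a diazo compound to an imine.

What does the diazo compound bring? It is a chain of C1, N5 and N6. C1 carries one hydrogen and an acetyl group, whose carbonyl carbon is bonded directly to C1. N5 bears the formal positive charge, and N6, at the end of the chain, bears the formal negative charge.

And the imine? Its double bond joins C3 to N8. N8 carries a methyl group. C3 carries one hydrogen and a methylene group, and that methylene carbon is bonded to a carbon with two fluorines and one hydrogen.

Which bonds change? C1-C3 forms between the diazo carbon and the imine carbon, and N6-N8 forms between the terminal diazo nitrogen and the imine nitrogen. C1-N5 drops to a single bond, and C3-N8 drops to a single bond.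

What is the product? A ring of five atoms closes, running through C1, N5, N6, N8 and C3, with a double bond between N5 and N6. The product carries no formal charges. C1 and C3 are stereocentres in it as drawn.

Every barrier is taken from the separated molecules; no structure was relaxed in a solvent model: each such model acts on the gas-phase geometries as they are; the barriers told here are electronic energies, all at B3LYP-D3(BJ)/def2-SVP.

This step has a barrier of 21.2 kcal/mol in a conductor-like polarizable continuum model of acetonitrile and one of 20.3 kcal/mol in the SMD (solvation model based on density) continuum model of acetonitrile, and the shift is -0.9 kcal/mol.

Looking at all 65 counted steps of this class, a median shift of -0.9 kcal/mol is found, and a span of -1.5 kcal/mol to -0.4 kcal/mol for eight of ten; this step, itself counted, lies within that span.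

When a further step of the class is taken up, the estimate of the barrier in the SMD model of acetonitrile is the value in the conductor-like model of acetonitrile less 0.9 kcal/mol; that estimate has a margin of 0.6 kcal/mol (so far does the span reach from its median); the margin speaks of the shift alone and leaves open whether either model is right; more than half of the median shift is margin here (0.6 kcal/mol of 0.9 kcal/mol): the direction carries to a further step, the size much less so.

For the step at hand, 21.2 kcal/mol less 0.9 kcal/mol gives 20.3 kcal/mol, the very value computed in the SMD model of acetonitrile, to the tenth; the barrier in the conductor-like model of acetonitrile, left as it is, lies 0.9 kcal/mol from the value computed in the SMD model of acetonitrile.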